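`C[C@@H]1C(C)(C)[CH2:7][O:9]1`

Notes to self, structures only for now. The reacting carbon C7 is a ring methylene: it carries H7a and H7b, and its other two neighbours are O9 and a quaternary ring carbon with two methyl groups on it. O9 is the ring oxygen, and its second neighbour is a ring carbon that bears one hydrogen and the third methyl group. That carbon is the one drawn stereocentre. The step as drawn: `C[C@@H]1C(C)(C)[CH2:7][O:9]1>>C[C@@H]1C(C)(C)[C-:7]=[O+:9]1.[H][H]`. By its class are meant the steps of two public data sets, computed anew, that share its pattern of bonds formed, broken and changed in order between the same elements.

The reactant, `C[C@H]1[O:9][CH2:7]C1(C)C`, is a trimethyl oxetane: a four-membered ring of three carbons and one oxygen, neutral, with no formal charges anywhere. No partner comes in here; one molecule is on the left and two are on the right. C7-H7a breaks and C7-H7b breaks, both at the same carbon. H7a-H7b forms, and the two hydrogens leave as a hydrogen molecule, `[H][H]`. O9-C7 rises to a double bond. At the saddle point C7, H7a and H7b form a three-membered ring, and O9-C7 lies outside it. None of the three methyl groups takes part, and the hydrogen on the stereocentre stays where it is drawn. The bonds from the quaternary carbon to its ring neighbours are also untouched, as is the bond from O9 to the stereocentre. In the other product, `C[C@H]1[O+:9]=[C-:7]C1(C)C`, C7 bears no hydrogen and a formal negative charge, while O9 bears a formal positive charge.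

Barriers from the minimum at the reactant end of the path, in electronic energy, in the gas phase, on geometries optimised at B3LYP-D3(BJ)/def2-SVP. At M06-2X/def2-TZVP this step's barrier is 93.3 kcal/mol, at ωB97M-V/def2-TZVP 90.6 kcal/mol: a move by -2.7 kcal/mol. Of its class 75 steps are computed alike: for them that move has a median of -2.8 kcal/mol, and eight of ten lie between -3.0 kcal/mol and -2.5 kcal/mol: this step lies inside that span. A next step of this class computed alike: its barrier at M06-2X/def2-TZVP plus the class's median, give or take 0.3 kcal/mol, is what to expect at ωB97M-V/def2-TZVP: it held in eight of ten or more of these steps. On this step itself 93.3 kcal/mol with the median added gives 90.5 kcal/mol, 0.1 kcal/mol from the 90.6 kcal/mol at ωB97M-V/def2-TZVP: within that allowance; with nothing added the two barriers lie 2.7 kcal/mol apart; this step is itself among the 75 steps counted.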